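The groups beside the moving bond come first, and we put two drawings on the board: `C1N(CCN(c2c3[c:8]([n:1]cc2C(=O)OCC)[n:5]([n:3]c3)-[c:2]2[cH:6]ccc[c:7]2F)C1)c1ncccc1C#N`, our molecule A, with N5-C2 as its moving part, and `c1cc(/C(=C\C(NC)=O)c2ccc3[n:11](c2)[c:15](-[c:12]2[cH:9]cc(F)c([c:10]2F)F)[c:14](n3)[NH2:13])ccc1`, our molecule B, with C15-C12 as its moving part.

The step, each time, is the passage of two joined aromatic rings through a common plane. We see the same frame twice: a five-membered ring fused to a six-membered ring, joined through one single bond to a benzene ring that carries fluorine. The difference at the bond begins at its fused end, where molecule A leaves from a ring nitrogen, N5, and molecule B leaves from a ring carbon, C15. On the benzene end we count a lone fluorine in molecule A, while molecule B has a run of fluorine-bearing carbons ending at C10. Both energies and geometries were produced by OrbMol v2, a neural network potential. We take molecule A atom by atom, starting with the ring bonds: N5 is bonded to N3 and to C8, and C8 is bonded to N1 of the six-membered ring. Of the four atoms beside the axis of molecule A, C7 bears a fluorine, C6 bears a hydrogen, C8 belongs to a fused ring and N3 is bare. At the saddle point C8 of molecule A faces C6 and N3 faces C7. We watch one pair here, N1 in its six-membered ring and H6 on the benzene ring. Where C8 of molecule A passes C6, N1···H6 closes to 2.16 Å at the transition state. The twist of one ring against the other of molecule A goes from about 55° in the form it leaves to 1° at the saddle and to about 55° in the form it reaches. The zero is the starting form, with gas-phase electronic energy. We write a barrier of 3.6 kcal/mol for molecule A on the board. Each barrier comes from one starting conformer only. End minus start of molecule A comes to 0.0 kcal/mol, and the two count as level. The potential was trained to match ωB97M-V in def2-TZVPD.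

We turn to molecule B and repeat the walk, with C15 bonded to C14 and to N11 in the five-membered ring. Next to the axis of molecule B, N11 belongs to a fused ring, C14 bears an amino group, C9 bears a hydrogen and C10 bears a fluorine. The amino nitrogen on C14 holds H13, and C9 on the benzene ring holds H9, and we keep our eyes on that pair. Going through the plane brings C14 of molecule B past C9 and N11 past C10. At the transition state, where C14 of molecule B meets C9, H13···H9 is down to 1.94 Å. The twist of one ring against the other of molecule B is about 50° in the form it leaves, 5° at the saddle point and about 55° in the form it reaches. Next on the board goes a climb of 11.1 kcal/mol to the saddle point for molecule B. The end minus the start of molecule B comes to 0.3 kcal/mol, and the two count as level. We now set the two numbers side by side. The barrier of molecule B is 7.5 kcal/mol higher than that of molecule A. Away from the moving bond, molecule A carries an ethyl ester and a piperazine ring bearing a pyridine with a nitrile, and molecule B carries a methyl amide on a carbon-carbon double bond that holds a phenyl ring. The molecules differ in more than the groups next to the axis. We finish with the paths themselves. One way over the top was located for each molecule, and others may exist.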